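`CC(C)(C)[C:8]#[N+:3][N-:1]C.FC(F)(F)[C:7]#[N:2]`

What stays the same in both reactions is the partner `[N:2]#[C:7]C(F)(F)F`, with its trifluoromethyl group on C7 and its triple bond from C7 to N2, and the chain C8, N3, N1 of the other molecule, which ends in a methyl group on N1. The tert-butyl case, atom by atom, is `CC(C)(C)[C:8]#[N+:3][N-:1]C.FC(F)(F)[C:7]#[N:2]>>CC(C)(C)[c:8]1[n:3][n:1](C)[c:7](C(F)(F)F)[n:2]1`. The 4-nitrophenyl case is `C[N-:1][N+:3]#[C:8]c1ccc([N+](=O)[O-])cc1.FC(F)(F)[C:7]#[N:2]>>C[n:1]1[n:3][c:8](-c2ccc([N+](=O)[O-])cc2)[n:2][c:7]1C(F)(F)F`. Reading across the arrow, two bonds form, C8-N2 and N1-C7, and the two molecules close into one ring.

One thing is changed: the group on C8, tert-butyl in one member and 4-nitrophenyl in the other. That group stands directly on an atom that gains a bond, while N1, at the other end of the chain, carries its methyl group in both. What has to be known? Does the change touch the barrier at all, and in which direction? Does the bond at C8 respond, or the one at N1? Does the step end at a different energy?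

The setting, unless another is named: electronic energy, ωB97M-V/def2-TZVP//B3LYP-D3(BJ)/def2-SVP, the gas phase, with a barrier measured from the separated molecules. On the barrier itself, going from the 4-nitrophenyl member to the tert-butyl member lowers the barrier in electronic energy above the separated molecules at ωB97M-V/def2-TZVP//B3LYP-D3(BJ)/def2-SVP in the gas phase by 1.5 kcal/mol, from -1.1 kcal/mol to -2.6 kcal/mol. A difference in barrier is a single figure, and it says nothing yet about the structure at the saddle point.

To look at that structure, a measure of bonding has to be fixed: the bond orders are of Wiberg's kind, in the IAO basis, at B3LYP-D3(BJ)/def2-SVP. Where on the path does the saddle point stand in each member? The transition state is early in both members. The bond to ask about next is C8-N2, made at the carbon that carries the changed group, and then N1-C7, made at the other end of the chain. Has either one moved with the group? The two members are about the same in the mean share of their change in bond order that the two forming bonds have made, the share of its change in bond order that C8-N2 has made and the share of its change in bond order that N1-C7 has made, all at the transition state. Within the 4-nitrophenyl member, how do the two bonds stand against each other? N1-C7 and C8-N2 are about equally far along at the transition state of the 4-nitrophenyl member. One question is left about the pair: how evenly do the bonds change in each member? The synchronicity at the transition state of the tert-butyl member, 0.78, is smaller than that at the transition state of the 4-nitrophenyl member, 0.85.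

Then the end of the step, the ring products `C[n:1]1[n:3][c:8](C(C)(C)C)[n:2][c:7]1C(F)(F)F` and `C[n:1]1[n:3][c:8](-c2ccc([N+](=O)[O-])cc2)[n:2][c:7]1C(F)(F)F`, each with the changed group on C8: what energy does each reach? The reaction energy in electronic energy between the separate, relaxed molecules of the two sides at ωB97M-V/def2-TZVP//B3LYP-D3(BJ)/def2-SVP in the gas phase for the 4-nitrophenyl member, -99.5 kcal/mol, is lower than that for the tert-butyl member, -97.2 kcal/mol.

And does the effect on the barrier depend on the level used? The barrier in electronic energy above the separated molecules at B3LYP-D3(BJ)/def2-SVP in the gas phase for the tert-butyl member, -6.1 kcal/mol, is lower than that for the 4-nitrophenyl member, -4.1 kcal/mol.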